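The forecaster could see the structures and which bonds change, but it could see no number from the calculation. The step as drawn: `F/[CH:9]=[CH:4]/[CH:1]=[CH2:5].CN(C)C(=O)C[CH:7]=[O:6]>>CN(C)C(=O)C[C@@H:7]1[CH2:5][CH:1]=[CH:4][C@@H:9](F)[O:6]1`. The step drawn here, read from left to right, is a hetero-Diels-Alder reaction of a diene with a heterodienophile. Partner A is `[CH2:5]=[CH:1]/[CH:4]=[CH:9]/F`, which bears C1, C4, C5 and C9, and partner B is `CN(C)C(=O)C[CH:7]=[O:6]`, which bears O6 and C7.

C9 carries the fluorine at one end of the diene chain, and C5 is the unsubstituted methylene end at the other. In partner B, C7 is the aldehyde carbon, joined to a methylene that connects to the dimethylamide group, and O6 is its oxygen. Two bonds form, C5-C7 and C9-O6, and a six-membered ring closes with O6 as its one heteroatom. C1-C4 rises to a double bond. C5-C1 and C4-C9 drop to single bonds, and C7-O6 drops to a single bond too.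

The forecaster thought the fluorine on C9 would donate lone-pair density into the diene. That donation should raise the nucleophilic character at the far end, C5. The forecaster reasoned that the aldehyde carbon C7 would be the electrophilic end of partner B. So C5-C7 should be the leading contact, and C9-O6 should stay considerably longer. A length was guessed for each of these two contacts at the transition state. The forecaster judged the aldehyde only moderately electron-poor and the diene only modestly enriched by fluorine. It concluded that the orbital match would be poor, and it guessed a barrier from that. The forecaster pictured the carbon-carbon side somewhat ahead of the carbon-oxygen side, and it concluded that the transition state would be central overall.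

Now the calculation. The saddle point has a single imaginary frequency of 505i cm-1, and the path runs in one stage. Start with the carbon-carbon contact. The optimised structure has a C5-C7 distance of 2.05 Å at the transition state. The forecast of 2.05 Å for C5-C7 was exactly right, which counts as a hit. The path then arrives at a C5-C7 distance of 1.53 Å at the product end of the path.

Over to the oxygen side. Here the optimised structure has a C9-O6 distance of 2.05 Å at the transition state. The forecast of 2.45 Å for C9-O6 was 0.40 Å too long. From there the path comes to a C9-O6 distance of 1.38 Å at the product end of the path.

One convention before going on: the bond orders are of Wiberg's kind, in the IAO basis and the charges are IAO charges, at B3LYP-D3(BJ)/def2-SVP. The two forming bonds show C5-C7 with a bond order of 0.46 at the transition state and C9-O6 with a bond order of 0.31. The old framework of the diene shows C1-C4 with a bond order of 1.42, C5-C1 with a bond order of 1.42 and C4-C9 with a bond order of 1.42, and the carbonyl stands with C7-O6 with a bond order of 1.43. C5-C7 stands at 46% of its change in bond order, and C9-O6 stands at 30% of its change in bond order. The saddle point carries a synchronicity of 0.78 at the transition state. On average the two forming bonds stand at 38% of their change in bond order at the transition state. The blind forecast that the transition state would be central does not hold: the saddle point is early.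

Next, the electrons between the two molecules. Partner A has given up 0.23 e of charge at the transition state, and partner B has taken up 0.23 e of charge at the transition state. For the frontier orbitals, partner A brings the HOMO of partner A at -6.5 eV at B3LYP-D3(BJ)/def2-SVP, and partner B brings the LUMO of partner B at -1.3 eV at B3LYP-D3(BJ)/def2-SVP. The gap from the HOMO of partner B to the LUMO of partner A at B3LYP-D3(BJ)/def2-SVP, 5.9 eV, is larger than the gap from the HOMO of partner A to the LUMO of partner B at B3LYP-D3(BJ)/def2-SVP, 5.2 eV.

Now the energies. Here the level is ωB97M-V/def2-TZVP//B3LYP-D3(BJ)/def2-SVP in the gas phase, energies are told in electronic energy and a barrier is measured from the separated molecules, save where something else is named. The path computed for this step runs through the exo saddle point. The step as a whole carries a -38.0 kcal/mol reaction energy at ωB97M-V/def2-TZVP//B3LYP-D3(BJ)/def2-SVP in the gas phase, in electronic energy, between the separate, relaxed molecules of the two sides.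

What does it cost to bring the partners into their saddle-point shapes? The electronic distortion energy of partner A at B3LYP-D3(BJ)/def2-SVP in the gas phase, 24.7 kcal/mol, is larger than that of partner B, 13.5 kcal/mol. The 24.7 kcal/mol of electronic energy to distort partner A, the 13.5 kcal/mol of electronic energy to distort partner B and the electronic interaction energy of -20.5 kcal/mol between them add up to the barrier of 17.7 kcal/mol in electronic energy above the separated molecules at B3LYP-D3(BJ)/def2-SVP in the gas phase.

Finally, the climb comes out as a 22.9 kcal/mol barrier at ωB97M-V/def2-TZVP//B3LYP-D3(BJ)/def2-SVP in the gas phase, in electronic energy, above the separated molecules. The blind forecast of 27.0 kcal/mol for the barrier in electronic energy above the separated molecules at ωB97M-V/def2-TZVP//B3LYP-D3(BJ)/def2-SVP in the gas phase was 4.1 kcal/mol too high.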